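What does the barrier of this ring-forming step come to at each of four levels of theory, and how far does it differ from the level at which the geometry was found?

The answer begins with the structures. In `[CH2-:7][N+:2]#[C:4]c1ccc([N+](=O)[O-])cc1`, C4 carries a phenyl ring with a nitro group para to C4, and C4 is triple-bonded to N2, which bears a formal positive charge. N2 is joined to the methylene end C7, which bears a formal negative charge. In `N#C[C:8]#[C:1]C#N`, C8 and C1 are the two carbons of the central triple bond, and each carries a cyano group. The product `N#C[C:1]1=[C:8](C#N)[C:4](c2ccc([N+](=O)[O-])cc2)=[N:2][CH2:7]1` holds a five-membered ring of C4, N2, C7, C1 and C8. Two bonds form, C4-C8 and C7-C1. C8-C1 and C4-N2, drawn as triple bonds in the reactants, are drawn as double bonds in the ring.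

The saddle point and the minima on both sides were optimised at B3LYP-D3(BJ)/def2-SVP in the gas phase, and every other level is a single point on those geometries. Three questions remain open. What shift does each other level bring to the barrier? How high is the barrier at each level? What reaction energy belongs to each?

Barriers are counted from the complex of the two partners; unless something else is named they are given in electronic energy, in the gas phase, at B3LYP-D3(BJ)/def2-SVP. Begin with the two levels that differ from the geometry's own in basis set alone. In electronic energy in the gas phase, the change from B3LYP-D3(BJ)/def2-SVP to B3LYP-D3(BJ)/6-31G(d)//B3LYP-D3(BJ)/def2-SVP moves the barrier, counted from the complex of the two partners, by 0.8 kcal/mol, which counts as about the same. For the next basis set, in electronic energy in the gas phase, the change from B3LYP-D3(BJ)/def2-SVP to B3LYP-D3(BJ)/def2-TZVP//B3LYP-D3(BJ)/def2-SVP moves the barrier, counted from the complex of the two partners, by 0.3 kcal/mol, which counts as about the same. The last level has another functional and another basis set, and in electronic energy in the gas phase, the change from B3LYP-D3(BJ)/def2-SVP to ωB97X-D/6-311+G(d,p)//B3LYP-D3(BJ)/def2-SVP moves the barrier, counted from the complex of the two partners, by 0.8 kcal/mol, which counts as about the same.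

Now the barriers themselves, in the same order of levels. The starting value for this ring-forming step is a 2.3 kcal/mol barrier in electronic energy above the complex of the two partners at B3LYP-D3(BJ)/def2-SVP in the gas phase. Next comes a 1.4 kcal/mol barrier in electronic energy above the complex of the two partners at B3LYP-D3(BJ)/6-31G(d)//B3LYP-D3(BJ)/def2-SVP in the gas phase. The calculation then gives a 2.0 kcal/mol barrier in electronic energy above the complex of the two partners at B3LYP-D3(BJ)/def2-TZVP//B3LYP-D3(BJ)/def2-SVP in the gas phase. The series closes with a 3.0 kcal/mol barrier in electronic energy above the complex of the two partners at ωB97X-D/6-311+G(d,p)//B3LYP-D3(BJ)/def2-SVP in the gas phase.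

The reaction energies take the same order. From the complex to the ring, the step has a reaction energy of -84.9 kcal/mol in electronic energy between the minima at the two ends of the path at B3LYP-D3(BJ)/def2-SVP in the gas phase. The next entry is a reaction energy of -87.6 kcal/mol in electronic energy between the minima at the two ends of the path at B3LYP-D3(BJ)/6-31G(d)//B3LYP-D3(BJ)/def2-SVP in the gas phase. After it stands a reaction energy of -82.4 kcal/mol in electronic energy between the minima at the two ends of the path at B3LYP-D3(BJ)/def2-TZVP//B3LYP-D3(BJ)/def2-SVP in the gas phase. The final entry is a reaction energy of -94.0 kcal/mol in electronic energy between the minima at the two ends of the path at ωB97X-D/6-311+G(d,p)//B3LYP-D3(BJ)/def2-SVP in the gas phase.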